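Start with what the drawing shows: `COC(=O)C[NH2+:7][BH3-:9].C/[CH:4]=[N:1]/C>>COC(=O)C[NH:7][BH2:9].C[CH2:4][NH:1]C`. N7 carries H7, B9 and a (methoxycarbonyl)methyl group, and B9 carries H9. The other molecule, `C/[CH:4]=[N:1]/C`, has its double bond between C4 and N1. H7 has to reach N1 and H9 has to reach C4: H7-N7 and B9-H9 break, H7-N1 and H9-C4 form. The second member differs in one place: `[BH3-:9][NH2+:7]c1ccccc1` has a phenyl group on N7. The varied group stands directly on an atom that loses a bond.

What would that do to the barrier? The forecaster reasoned that a phenyl group on N7 would be the stronger acidifier. It reasoned that the lone pair emerging on N7 would spread into the ring and into the empty boron orbital. The forecaster expected the (methoxycarbonyl)methyl group to pull only inductively across its methylene. The forecaster assumed that phenyl would leave B9 less hydridic, but it judged the hydride half to be the less sensitive one. The forecaster concluded that the phenyl member would have the lower barrier, and it guessed a size for the gap.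

Barriers are counted from the separated molecules; unless something else is named they are given in electronic energy, in the gas phase, at ωB97M-V/def2-TZVP//B3LYP-D3(BJ)/def2-SVP. The blind forecast that the phenyl member would have the lower barrier holds: the barrier in electronic energy above the separated molecules at ωB97M-V/def2-TZVP//B3LYP-D3(BJ)/def2-SVP in the gas phase for the phenyl member, 10.2 kcal/mol, is lower than that for the (methoxycarbonyl)methyl member, 14.3 kcal/mol. On the gap, the blind forecast of 2.5 kcal/mol for the gap by which the phenyl member would lie below the other, both barriers taken in electronic energy above the separated molecules at ωB97M-V/def2-TZVP//B3LYP-D3(BJ)/def2-SVP in the gas phase, came out 1.6 kcal/mol too small, which counts as a hit. In the calculation, the barrier in electronic energy above the separated molecules at ωB97M-V/def2-TZVP//B3LYP-D3(BJ)/def2-SVP in the gas phase of the (methoxycarbonyl)methyl member lies 4.1 kcal/mol above that of the phenyl member.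

What has to be known next is what happens inside each transition state. Bond orders are Wiberg bond orders in the IAO basis and charges are IAO charges, at B3LYP-D3(BJ)/def2-SVP. The group stands on N7. The bond to ask about now is H7-N7: how much of it has gone in each member? The share of its change in bond order that H7-N7 has made at the transition state of the (methoxycarbonyl)methyl member, 42%, is smaller than that at the transition state of the phenyl member, 68%. And H7-N1, on the receiving end? The share of its change in bond order that H7-N1 has made at the transition state of the (methoxycarbonyl)methyl member, 42%, is smaller than that at the transition state of the phenyl member, 65%. What of B9-H9, the other bond that breaks? The share of its change in bond order that B9-H9 has made at the transition state of the (methoxycarbonyl)methyl member, 33%, is larger than that at the transition state of the phenyl member, 14%. And H9-C4, the other that forms? The share of its change in bond order that H9-C4 has made at the transition state of the phenyl member, 11%, is smaller than that at the transition state of the (methoxycarbonyl)methyl member, 29%.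

Within one member, how do the bonds compare? At the transition state of the phenyl member, H7-N7 and H7-N1 are about equally far along, and B9-H9 and H9-C4 are about equally far along at the transition state of the phenyl member. Across the two pairs, H7-N7 is further along than B9-H9 at the transition state of the phenyl member. H7-N1 and H7-N7 are about equally far along at the transition state of the (methoxycarbonyl)methyl member, and B9-H9 and H9-C4 are about equally far along at the transition state of the (methoxycarbonyl)methyl member. Where on the path do these saddle points stand? The transition state is early in both members. And where does the step end? The reaction energy in electronic energy between the separate, relaxed molecules of the two sides at ωB97M-V/def2-TZVP//B3LYP-D3(BJ)/def2-SVP in the gas phase for the phenyl member, -28.9 kcal/mol, is lower than that for the (methoxycarbonyl)methyl member, -24.4 kcal/mol.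

One thing remains to be checked: where the charge sits at these transition states. Around boron, the charge on B9 at the transition state of the (methoxycarbonyl)methyl member, -0.26 e, is more positive than that at the transition state of the phenyl member, -0.33 e, and the charge on H9 at the transition state of the phenyl member, -0.07 e, is more negative than that at the transition state of the (methoxycarbonyl)methyl member, 0.00 e. On the atom bearing the varied group, the charge on N7 at the transition state of the (methoxycarbonyl)methyl member, -0.33 e, is more positive than that at the transition state of the phenyl member, -0.36 e. The charge on C4 at the transition state of the phenyl member, 0.13 e, is more positive than that at the transition state of the (methoxycarbonyl)methyl member, 0.08 e, and the charge on H7 at the transition state of the phenyl member, 0.26 e, and that at the transition state of the (methoxycarbonyl)methyl member, 0.24 e, are about the same. At the receiving nitrogen, the charge on N1 at the transition state of the phenyl member, -0.20 e, is more positive than that at the transition state of the (methoxycarbonyl)methyl member, -0.33 e. Does the charge on N1 go along with the barrier here? In this pair the lower barrier in electronic energy above the separated molecules at ωB97M-V/def2-TZVP//B3LYP-D3(BJ)/def2-SVP in the gas phase goes with the less negative charge on N1 at the transition state.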